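Bonds have to be made and broken in this step, `[H]/N=[C:4](/[NH2:9])[CH:2](N)N>>N[CH2:2]N.N=[C:4]=[NH:9]`: C2-H9 forms, N9-H9 breaks and C2-C4 breaks. Steps of two public data sets, computed anew, with the same pattern of forming, breaking and order-changing bonds between the same elements make up its class.

What is the starting molecule? It is a single open-chain amidine, with no ring as drawn. Its two carbon atoms are joined by C2-C4, the one carbon-carbon bond in the molecule.

What sits at each carbon? C4 bears three groups: an imine nitrogen joined by a double bond, the amino nitrogen N9 joined by a single bond, and C2. C2 is a saturated carbon and bears one hydrogen, two amino groups and C4.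

What sits at N9? This nitrogen bears two hydrogen atoms, and one of them is H9, the hydrogen that the step transfers. The second hydrogen stays on N9.

Which way does each bond change? C2-C4 breaks, so the one molecule becomes two. N9-H9 breaks and C2-H9 forms, in the same step, so H9 passes from a nitrogen to a carbon. C4-N9 rises to a double bond. The imine nitrogen on C4 and the two amino groups on C2 keep the bonds they have.

What shape do the reacting atoms take at the saddle point? C2, C4, N9 and H9 form a ring of four atoms there.

What is new in the products? C2 now bears two hydrogen atoms beside its two amino groups, as diaminomethane. C4 now bears two double bonds to nitrogen, as carbodiimide, with one hydrogen on each nitrogen.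

Counted from the minimum at the reactant end of the path: electronic energies, gas phase, geometries from B3LYP-D3(BJ)/def2-SVP throughout. At B3LYP/def2-SVP this step's barrier is 93.2 kcal/mol, at B3LYP-D3(BJ)/def2-SVP 93.2 kcal/mol: a move by 0.0 kcal/mol. That move has a median of 0.0 kcal/mol in its class (175 steps computed alike) and runs from -0.5 kcal/mol to +0.6 kcal/mol in eight of ten: this step lies inside that span. A small median move, 0.0 kcal/mol: what counts on a next step of this class computed alike is the allowance, 0.6 kcal/mol around the barrier at B3LYP/def2-SVP with the median added: it held in eight of ten or more of these steps. On this step itself 93.2 kcal/mol with the median added gives 93.2 kcal/mol, 0.0 kcal/mol from the 93.2 kcal/mol at B3LYP-D3(BJ)/def2-SVP: within that allowance; with nothing added the two barriers lie 0.0 kcal/mol apart; this step is itself among the 175 steps counted.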